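`c1ccc(CCCCC[C:5](c2nc3ncccc3s2)=[O:1])cc1.[RuH:6]<-1<-2<-3<-4<-56(<-[c]7([cH]1[cH]5[c]2(C)[cH]3[cH]47)C(C)C)<-[NH:3](CC[O]6)C`

Next to the metal Ru6 sit a hydride, H6, and the amine N3 with its H3, and the ketone partner carries a fused thiazole-pyridine ring on one side of C5 and a phenylalkyl chain on the other: `c1ccc(CCCCC[C:5](c2nc3ncccc3s2)=[O:1])cc1.[RuH:6]<-1<-2<-3<-4<-56(<-[c]7([cH]1[cH]5[c]2(C)[cH]3[cH]47)C(C)C)<-[NH:3](CC[O]6)C>>c1ccc(CCCCC[C@H:5](c2nc3ncccc3s2)[OH:1])cc1.[Ru:6]<-1<-2<-3<-4<-56(<-[c]7(C(C)C)[cH]5[cH]1[c]4(C)[cH]2[cH]37)[O]CC[N:3]6C`. In the starting complex Ru6 carries cymene and an amino alkoxide. What happens here is the reduction of a carbonyl group by a ruthenium hydride and the amine bound beside it. As drawn, C5-H6 and O1-H3 form while Ru6-H6 and N3-H3 break. The neural network potential OrbMol v2 yielded the energies and structures. The two drawn molecules make up a single complex at the start and at the end.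

The forecaster had the drawing, the kind of step, the method and a note on the starting form, and no number. The forecaster reasoned that the arene held the metal firmly and stayed a spectator, while the chelating amino alkoxide did the real work. It judged that the alkoxide oxygen, a strong electron donor, made H6 strongly hydridic, and that the methyl-bearing amine offered a moderately acidic H3. It expected the metal and nitrogen to hand both hydrogens to the carbonyl through a six-membered, outer-sphere saddle point. It reasoned that the electron-poor fused ring on C5 made the carbonyl unusually electrophilic, that the phenylalkyl chain added little, and that the barrier was therefore low when taken from a starting minimum with H3 already in contact with O1. It expected an early, asynchronous saddle point, with the hydride leading and H3 following late as charge built on O1. It judged that donation from nitrogen and oxygen into the metal, a hydrogen-bonded alcohol and the activated ketone roughly offset the loss of the metal hydride, leaving the step slightly downhill.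

Now for the calculation, my dear colleague. OrbMol v2 was fitted to ωB97M-V/def2-TZVPD, and a small network trained at that level on similar steps corrected its electronic energies. Zero-point energy is not part of the electronic energies, and a hydrogen moves in this step. Barriers are counted from the starting form, as gas-phase electronic energy. The step takes a climb of 6.9 kcal/mol to the saddle point. The barrier counts from a single conformer and arrangement of the partners, and a lower one may exist. On the barrier the forecaster named 6.0 kcal/mol, which is 0.9 kcal/mol too low. The end lies 4.8 kcal/mol below the start. On the end minus the start the forecaster offered -2.0 kcal/mol, which is 2.8 kcal/mol too high. The finished complex faces a return barrier of 11.7 kcal/mol.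

Turn next to the geometry. At this saddle point the hydride is the atom on the move, and the proton remains on nitrogen. C5-H6 is 1.43 Å at the top. The guess for C5-H6 at the saddle, 1.62 Å, lay 0.19 Å too long. Ru6-H6 is 1.70 Å at the top. The guess for Ru6-H6 at the saddle, 1.71 Å, ended up 0.01 Å too long. O1-H3 is 1.79 Å at the top, and N3-H3 comes to 1.04 Å at the top. At the top O1-C5 measures 1.26 Å, and Ru6-N3 is 2.16 Å at the top. At the top the angle Ru6-H6-C5 comes to 161°, and the angle N3-H3-O1 measures 160° at the top. No bond lengths are given for the start and the end, as too few were checked. A stop on the way, at an ion pair in which only the hydride has moved, is not ruled out by this method, and it would mean a second saddle point.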